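I start with what is drawn. The nitrile sulfide is `COC(=O)C[C:4]#[N+:9][S-:8]` in one member and `Fc1ccccc1[C:4]#[N+:9][S-:8]` in the other. The alkyne `[CH:3]#[C:6]c1ccco1` is common to both. The group that varies sits on C4, an atom that gains a bond. In one member a saturated methylene joins C4 to the ester. In the other a ring carbon joins C4 to the aryl ring, with fluorine in the ortho position. I see two bonds to form: C4-C6 and S8-C3. C6 carries the furyl ring. C3 is the terminal alkyne carbon.

Now the forecaster's view of that change. The forecaster reasoned that the saturated methylene could not conjugate with the dipole. It expected that dipole to be left unstabilized and reactive. The forecaster argued that the aryl ring would conjugate with the dipole and lower the energy of the reactant. It thought part of that gain would be given up on the way to the transition state. The forecaster pictured the aryl ring right beside the furyl ring across the forming bond. It thought the ortho fluorine would make that contact worse. The forecaster concluded that the ester member would have the lower barrier, and it put a figure on the gap.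

What follows is electronic energy at ωB97M-V/def2-TZVP on geometries from B3LYP-D3(BJ)/def2-SVP in the gas phase wherever nothing else is named, with each barrier counted from the separated molecules. The blind forecast that the (methoxycarbonyl)methyl member would have the lower barrier holds: the barrier in electronic energy above the separated molecules at ωB97M-V/def2-TZVP//B3LYP-D3(BJ)/def2-SVP in the gas phase for the (methoxycarbonyl)methyl member, 6.8 kcal/mol, is lower than that for the 2-fluorophenyl member, 8.9 kcal/mol. On the size of the gap, the blind forecast of 2.0 kcal/mol for the gap by which the (methoxycarbonyl)methyl member would lie below the other, both barriers taken in electronic energy above the separated molecules at ωB97M-V/def2-TZVP//B3LYP-D3(BJ)/def2-SVP in the gas phase, came out 0.1 kcal/mol too small, which counts as a hit. Stepping from one member to the other, the barrier in electronic energy above the separated molecules at ωB97M-V/def2-TZVP//B3LYP-D3(BJ)/def2-SVP in the gas phase of the (methoxycarbonyl)methyl member lies 2.1 kcal/mol below that of the 2-fluorophenyl member.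

I turn to the two transition states. Before I read any charges, the charges are IAO charges and the bond orders are of Wiberg's kind, in the IAO basis, at B3LYP-D3(BJ)/def2-SVP. The transition state is early in both members. The group stands on C4. The next atoms to ask about are C4 and its partners in the forming bonds. The two members are about the same in the mean share of their change in bond order that the two forming bonds have made, the charge on C4, the charge on C6, the charge on C3 and the synchronicity, all at the transition state.

That leaves the sulfur end of the dipole. The charge on S8 at the transition state of the 2-fluorophenyl member, 0.08 e, is more positive than that at the transition state of the (methoxycarbonyl)methyl member, 0.05 e.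

Where does each step end? The reaction energy in electronic energy between the separate, relaxed molecules of the two sides at ωB97M-V/def2-TZVP//B3LYP-D3(BJ)/def2-SVP in the gas phase for the 2-fluorophenyl member, -87.9 kcal/mol, is higher than that for the (methoxycarbonyl)methyl member, -91.4 kcal/mol.

One check remains: the barriers at the level of the geometries. The barrier in electronic energy above the separated molecules at B3LYP-D3(BJ)/def2-SVP in the gas phase for the 2-fluorophenyl member, 5.8 kcal/mol, is higher than that for the (methoxycarbonyl)methyl member, 2.1 kcal/mol.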